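`C[C@@H:4](c1ccc(F)cc1)/[CH:1]=[CH:8]\[CH:2]=[CH2:5]`

Two bonds to hydrogen carry this step: H4-C4 breaks and H4-C5 forms. In the reactant `C[C@@H:4](c1ccc(F)cc1)/[CH:1]=[CH:8]\[CH:2]=[CH2:5]`, C4 bears the hydrogen H4, a methyl group and the fluorophenyl ring, and it is joined to C1. From C1 the chain runs through C8 and C2 to the terminal methylene carbon C5. The hydrogen thus leaves one end of a chain of five carbon atoms and arrives at the other end. The carbon skeleton stays connected as it was, while the double bonds change places. C4-C1 rises to a double bond and C1-C8 drops to a single bond. C8-C2 rises to a double bond and C2-C5 drops to a single bond. The product `C/[C:4](c1ccc(F)cc1)=[CH:1]/[CH:8]=[CH:2]\[CH3:5]` carries a methyl group at C5, and its diene unit begins at C4, the carbon atom that holds the fluorophenyl ring. How high is the barrier for this hydrogen shift, and how does the computed value depend on the level chosen? The saddle point and the minima on both sides were optimised once, and every further level is a single point on those structures. As for the convention, the level is B3LYP-D3(BJ)/def2-SVP in the gas phase and the energies are given in electronic energy, unless something else is named; a barrier is counted from the reactant at its lowest located minimum. At the level of the geometries the calculation finds a barrier in electronic energy above the reactant at its lowest located minimum at B3LYP-D3(BJ)/def2-SVP in the gas phase that comes to 33.3 kcal/mol. The same level yields a -6.8 kcal/mol reaction energy in electronic energy between the separate, relaxed molecules of the two sides at B3LYP-D3(BJ)/def2-SVP in the gas phase. What do the two other levels give for the same quantities? Single points at the next level lead to a barrier in electronic energy above the reactant at its lowest located minimum at ωB97X-D/6-311+G(d,p)//B3LYP-D3(BJ)/def2-SVP in the gas phase that comes to 37.1 kcal/mol. Against the geometry's own level, in electronic energy in the gas phase, the change from B3LYP-D3(BJ)/def2-SVP to ωB97X-D/6-311+G(d,p)//B3LYP-D3(BJ)/def2-SVP raises the barrier, counted from the reactant at its lowest located minimum, by 3.8 kcal/mol. For the two sides of the step this level has a -5.3 kcal/mol reaction energy in electronic energy between the separate, relaxed molecules of the two sides at ωB97X-D/6-311+G(d,p)//B3LYP-D3(BJ)/def2-SVP in the gas phase. The remaining level keeps the name of the functional and takes another basis set; its result is a barrier in electronic energy above the reactant at its lowest located minimum at ωB97X-D/def2-TZVP//B3LYP-D3(BJ)/def2-SVP in the gas phase that comes to 37.7 kcal/mol. Its energy balance is a -5.5 kcal/mol reaction energy in electronic energy between the separate, relaxed molecules of the two sides at ωB97X-D/def2-TZVP//B3LYP-D3(BJ)/def2-SVP in the gas phase. Set beside the starting value, in electronic energy in the gas phase, the change from B3LYP-D3(BJ)/def2-SVP to ωB97X-D/def2-TZVP//B3LYP-D3(BJ)/def2-SVP raises the barrier, counted from the reactant at its lowest located minimum, by 4.4 kcal/mol.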